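`CO[C@@:4]1(C2CC2)[CH:6]=[CH:8][C:3]1=O>>CO/[C:4](C1CC1)=[CH:6]\[CH:8]=[C:3]=O` and `CO[C@@:4]1(CC#N)[CH:6]=[CH:8][C:3]1=O>>CO/[C:4](CC#N)=[CH:6]\[CH:8]=[C:3]=O`

One class holds both reactions shown: taken from left to right as drawn, either one is an electrocyclic ring opening of a cyclobutenone to a vinylketene.

A single group separates the two drawings: the cyclopropyl member carries a cyclopropyl ring on C4, and the cyanomethyl member carries a cyanomethyl group there, a methylene carbon bearing a cyano group. On the left-hand side of each reaction stands a cyclobutenone, a four-membered carbon ring with a ketone and a ring double bond. On the right-hand side that ring is gone, and an open-chain vinylketene stands in its place. The bond changes are the same in both members and fall on the same labelled atoms. The C3-C4 bond breaks. The C3-C8 bond rises to a double bond, giving the ketene unit. The C6-C4 bond rises to a double bond as well. The C8-C6 bond drops to a single bond. The varied group sits directly on C4 on both sides, an atom whose bonds change. On the left, C4 is the saturated ring carbon next to the ketone carbon C3; on the right, it is the alkene carbon at the end of the chain opposite the ketene. The cyclopropyl ring joins C4 through one of its ring carbons. The cyanomethyl group joins C4 through its methylene carbon, with the cyano group attached to that carbon.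

The same structures, those optimised at B3LYP-D3(BJ)/def2-SVP, are used at both levels; either member's reaction energy is a difference between the reactant and the product, each at its lowest located minimum: right-hand side less left-hand side; the four reaction energies are electronic energies, computed for the gas phase; a difference of 1.0 kcal/mol or less is too close to call; above that, the lower reaction energy is the more negative or less positive one.

For the reaction energy at B3LYP-D3(BJ)/def2-SVP the calculation returns -10.1 kcal/mol for the cyclopropyl member and -9.7 kcal/mol for the cyanomethyl member; with a difference of 0.4 kcal/mol no lower member is named.

Taken at ωB97M-V/def2-TZVP, the reaction energy is -6.1 kcal/mol in the cyclopropyl member's case and -4.8 kcal/mol in the cyanomethyl member's; the two differ by 1.3 kcal/mol, with the cyclopropyl member the lower.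

Run the cyanomethyl member's reaction forwards and the cyclopropyl member's backwards, on paper: the energy of that exchange is the cyanomethyl member's reaction energy less the cyclopropyl member's.

On going from B3LYP-D3(BJ)/def2-SVP to ωB97M-V/def2-TZVP the reaction energy of the cyclopropyl member shifts by +4.0 kcal/mol, the one of the cyanomethyl member by +4.9 kcal/mol; with its sign, the difference is +0.4 kcal/mol before and +1.3 kcal/mol after the change, 0.9 kcal/mol apart.

For 350 counted pairs from 307 reactions of the class, a pair's difference changes by a median of 0.8 kcal/mol, against 2.2 kcal/mol for a reaction energy alone, both as sizes; in eight pairs out of ten the change is 1.4 kcal/mol or less; a lower member can be named at B3LYP-D3(BJ)/def2-SVP in 259 pairs: at ωB97M-V/def2-TZVP the same member is lower in 214, the other in none, and the call is too close in 45; the pairs counted for the class include this pair.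

If a pair is a new one of this class, the difference at B3LYP-D3(BJ)/def2-SVP is kept as the estimate at ωB97M-V/def2-TZVP, with 1.4 kcal/mol either way covering eight cases out of ten; the lower member stays the lower in 214 of 259 pairs that can be ranked; one reaction energy alone shifts by 2.2 kcal/mol in the median, at least double the 0.8 kcal/mol of a difference; what is measured is the change of level, not the error of either level.

The rule, applied to this pair, misses by 0.9 kcal/mol, within the 1.4 kcal/mol allowed; the call is too close at B3LYP-D3(BJ)/def2-SVP; at ωB97M-V/def2-TZVP the lower reaction energy belongs to the cyclopropyl member.

How often such an estimate holds was counted on some computed cases of the class; for further cases it may hold less often.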